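`C1CO[B:9]([CH3:2])O1.Fc1cc(F)cc([C:8](=[O:6])[OH:4])c1`

Student: How high is the barrier of this step, and which number do I quote when someone asks for it?

Tutor: Start with what is drawn. B9 carries the methyl carbon C2 and two oxygens of its ring. C8 is the carboxyl carbon, double-bonded to O6 and single-bonded to O4, which carries H4. C8 is also attached to a benzene ring with two fluorine atoms. The reaction is `C1CO[B:9]([CH3:2])O1.Fc1cc(F)cc([C:8](=[O:6])[OH:4])c1>>[CH4:2].Fc1cc(F)cc([C:8]([O:6][B:9]2OCCO2)=[O:4])c1`. Read across the arrow: B9-O6 forms, C2-H4 forms, B9-C2 breaks and H4-O4 breaks, while C8-O6 drops to a single bond and O4-C8 gains double-bond character. At the transition state the reacting atoms form a ring of six atoms. The step drawn here, read from left to right, is a protonolysis of a carbon-boron bond by a carboxylic acid through a six-membered ring.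

What could one foresee from the structures? The forecaster reasoned that the two ring oxygens would blunt the Lewis acidity of boron and raise the barrier. The forecaster thought that the methyl carbon would be a poor proton acceptor. The forecaster expected the two fluorines to make the proton on O4 more acidic and to help somewhat. The forecaster judged that B9-O6 would be considerably stronger than B9-C2, and that C2-H4 would be comparable to H4-O4. The forecaster concluded that the step should run downhill.

Before any number, one convention: unless something else is named, an energy here is an electronic energy at ωB97M-V/def2-TZVP on geometries from B3LYP-D3(BJ)/def2-SVP in the gas phase and a barrier is counted from the separated molecules. The plainest answer is a 26.0 kcal/mol barrier in electronic energy above the separated molecules at ωB97M-V/def2-TZVP//B3LYP-D3(BJ)/def2-SVP in the gas phase. The blind forecast of 35.0 kcal/mol for the barrier in electronic energy above the separated molecules at ωB97M-V/def2-TZVP//B3LYP-D3(BJ)/def2-SVP in the gas phase turned out 9.0 kcal/mol too high.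

Now walk through the kinds of energy. Zero-point energy comes next, with a 24.2 kcal/mol barrier in electronic energy with zero-point energy above the separated molecules at ωB97M-V/def2-TZVP//B3LYP-D3(BJ)/def2-SVP in the gas phase. The enthalpy of activation is the heat content of the transition state minus that of the starting molecules, with zero-point and thermal motion included. Its count gives a 23.5 kcal/mol barrier in enthalpy above the separated molecules at ωB97M-V/def2-TZVP//B3LYP-D3(BJ)/def2-SVP in the gas phase. Free energy brings a 38.2 kcal/mol barrier in free energy (harmonic, 1 atm) above the separated molecules at ωB97M-V/def2-TZVP//B3LYP-D3(BJ)/def2-SVP in the gas phase. A separate treatment of the low modes brings a 38.6 kcal/mol barrier in free energy (low modes after Grimme, 1 atm) above the separated molecules at ωB97M-V/def2-TZVP//B3LYP-D3(BJ)/def2-SVP in the gas phase. The standard state is one further choice, with a 36.3 kcal/mol barrier in free energy (harmonic, 1 M) above the separated molecules at ωB97M-V/def2-TZVP//B3LYP-D3(BJ)/def2-SVP in the gas phase and a 36.7 kcal/mol barrier in free energy (low modes after Grimme, 1 M) above the separated molecules at ωB97M-V/def2-TZVP//B3LYP-D3(BJ)/def2-SVP in the gas phase.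

Then ask where the count starts. The two partners also form a complex at the reactant end of the path, and from there the calculation has a 36.6 kcal/mol barrier in electronic energy above the complex of the two partners at ωB97M-V/def2-TZVP//B3LYP-D3(BJ)/def2-SVP in the gas phase. The same zero yields a 36.8 kcal/mol barrier in free energy (harmonic, 1 atm) above the complex of the two partners at ωB97M-V/def2-TZVP//B3LYP-D3(BJ)/def2-SVP in the gas phase. Counted from the complex of the two partners the barrier in electronic energy at B3LYP-D3(BJ)/def2-SVP in the gas phase is 14.6 kcal/mol higher than counted from the separated molecules. One caution: in a basis of this size each partner borrows the other's basis functions once the two are close, which lowers the complex and the transition state by a few kcal/mol against the separated molecules (basis-set superposition).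

Last, see where the step leads. The step has a reaction energy of -18.9 kcal/mol in electronic energy between the separate, relaxed molecules of the two sides at ωB97M-V/def2-TZVP//B3LYP-D3(BJ)/def2-SVP in the gas phase. The blind forecast of -27.0 kcal/mol for the reaction energy in electronic energy between the separate, relaxed molecules of the two sides at ωB97M-V/def2-TZVP//B3LYP-D3(BJ)/def2-SVP in the gas phase turned out 8.1 kcal/mol too low. The path shows a reaction energy of -10.9 kcal/mol in electronic energy between the minima at the two ends of the path at ωB97M-V/def2-TZVP//B3LYP-D3(BJ)/def2-SVP in the gas phase. The geometry level shows a reaction energy of -10.8 kcal/mol in electronic energy between the minima at the two ends of the path at B3LYP-D3(BJ)/def2-SVP in the gas phase.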